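`c1ccc([CH:3]=[N+:1]=[N-:5])cc1.C[C:2]#[C:4]C(F)(F)F`

Student: What happens when this diazo compound meets this alkyne, and how high is the barrier on the way?

Tutor: Let us begin with the ring of five atoms in which the bonds change. Three of them come from one molecule, C3, N1 and N5, and two come from the other, C2 and C4. Here is the reaction as drawn, with those labels on the atoms: `c1ccc([CH:3]=[N+:1]=[N-:5])cc1.C[C:2]#[C:4]C(F)(F)F>>C[C:2]1=[C:4](C(F)(F)F)[N:5]=[N:1][C@H:3]1c1ccccc1`.

As drawn, from left to right, this step is a 1,3-dipolar cycloaddition of a diazo compound to an alkyne.

Read the left side slowly. In the diazo compound, C3 carries a hydrogen and a phenyl ring and is joined to N1, the central nitrogen, and N1 is joined to the terminal nitrogen N5. N1 bears the formal plus charge and N5 the formal minus charge. In the alkyne, C2 carries a methyl group, C4 carries the trifluoromethyl group, and C2-C4 is the triple bond between them.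

Now read the right side. Two bonds form, C3-C2 and N5-C4, and these close the ring. C3-N1 drops to a single bond. C2-C4 drops to a double bond. The drawn ring holds C3, C2, C4, N5 and N1, with C3 as its one saturated carbon, still carrying its hydrogen and phenyl ring. The methyl group stays on C2 and the trifluoromethyl group stays on C4. The formal charges on N1 and N5 are gone from the drawing.

To follow the path we need two conventions. What follows is electronic energy at B3LYP-D3(BJ)/def2-SVP in the gas phase, with each barrier counted from the complex of the two partners, wherever nothing else is named. Also, by bond order is meant the Wiberg bond order in the IAO basis, by charge the IAO charge.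

Look at C3 and C2, and at N5 and C4. At 4% of the stretch of the path in which the bonds change, the electronic energy at B3LYP-D3(BJ)/def2-SVP in the gas phase is 11.9 kcal/mol above the complex of the two partners, with C3-C2 at 2.66 Å (bond order 0.07), N5-C4 at 2.55 Å (0.06).

Where does the transition state lie? The transition state comes at 34% of the stretch of the path in which the bonds change.

What are the lengths and bond orders of C3-C2 and N5-C4 there? At 34% of the stretch of the path in which the bonds change, the electronic energy at B3LYP-D3(BJ)/def2-SVP in the gas phase is 18.3 kcal/mol above the complex of the two partners, with C3-C2 at 2.29 Å (bond order 0.28), N5-C4 at 2.26 Å (0.25).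

How far have the bond changes come at that point? Judged by how far the bond changes have come at the transition state, 26% on average (under 40% early, over 60% late), the transition state is early; the per cent of the stretch says where it lies on the way, which is another measure.

Along the path the bonds change in one stage.

How high is the barrier? In the calculation, this step has a barrier that comes to 18.3 kcal/mol in electronic energy above the complex of the two partners at B3LYP-D3(BJ)/def2-SVP in the gas phase. Beside it stands a barrier that comes to 19.1 kcal/mol in electronic energy above the complex of the two partners at ωB97M-V/def2-TZVP//B3LYP-D3(BJ)/def2-SVP in the gas phase.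

Now look at C3-C2 and N5-C4 again, the two bonds that close the ring. At 98% of the stretch of the path in which the bonds change, the electronic energy at B3LYP-D3(BJ)/def2-SVP in the gas phase is 29.3 kcal/mol below the complex of the two partners, with C3-C2 at 1.56 Å (bond order 0.96), N5-C4 at 1.54 Å (0.99). At 98% of that stretch the path is not yet at its end: the energy there lies 13.7 kcal/mol above the minimum at the product end of the path. The calculation gives a -43.0 kcal/mol reaction energy in electronic energy between the minima at the two ends of the path at B3LYP-D3(BJ)/def2-SVP in the gas phase.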